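A: Which bonds change when this ring comes apart, and where does each atom end up?

B: Look at what sits on the reacting atoms in `O=[c:4]1[o:6][n:2][c:7]([CH3:5])[o:9]1>>[CH3:5][N:2]=[C:7]=[O:9].O=[C:4]=[O:6]`. C7 carries the methyl carbon C5, C4 carries a carbonyl oxygen outside the ring, and N2 bears no group of its own. As drawn, from left to right, this step is a loss of carbon dioxide from a dioxazolone to an isocyanate (the Lossen type). The ring of the reactant has five atoms. In it, N2 is bonded to O6, C4 lies between O6 and O9, and C7 lies between O9 and N2. The product side holds two molecules: methyl isocyanate, with the chain C5, N2, C7, O9, and carbon dioxide, built from C4, O6 and the carbonyl oxygen. The new bond is C5-N2, as C5 passes from C7 to N2 and C5-C7 breaks. N2-O6 breaks, and C4-O9 breaks as well. C7-O9 rises to a double bond, and O6-C4 rises to a double bond.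

The comparison is of electronic energies in the gas phase; each reaction energy is taken between the separate, relaxed molecules of the two sides; only the level of the energy changes: the geometries are those of B3LYP-D3(BJ)/def2-SVP. For this step the calculation gives a reaction energy of -37.3 kcal/mol at B3LYP-D3(BJ)/def2-SVP and of -33.6 kcal/mol at ωB97M-V/def2-TZVP, a shift of +3.7 kcal/mol. In this class, with 256 steps counted, the median shift is +3.1 kcal/mol and eight of ten fall between +2.8 kcal/mol and +3.5 kcal/mol; among those counted, this step lies over that span. On a further step of the class, add 3.1 kcal/mol to its reaction energy at B3LYP-D3(BJ)/def2-SVP to estimate the one at ωB97M-V/def2-TZVP, allowing 0.4 kcal/mol, that span's farthest reach from its median; the margin is on the shift between the two levels alone, not on how accurate either level is. For this step the rule yields -37.3 kcal/mol plus 3.1 kcal/mol, that is -34.2 kcal/mol; at ωB97M-V/def2-TZVP the calculation gives -33.6 kcal/mol, a gap of 0.6 kcal/mol, outside the margin.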